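`COC(=O)C[N+:9](=[CH2:2])[O-:4].Clc1cccc([C:8]#[CH:7])c1`

The ring comes first. The reacting atoms form a ring of five: C2, N9, O4, C7 and C8. I write the step down as drawn: `COC(=O)C[N+:9](=[CH2:2])[O-:4].Clc1cccc([C:8]#[CH:7])c1>>COC(=O)C[N:9]1[CH2:2][C:8](c2cccc(Cl)c2)=[CH:7][O:4]1`.

The step drawn here, read from left to right, is a 1,3-dipolar cycloaddition of a nitrone to an alkyne.

I read the left side. In the first molecule N9 carries the positive charge and O4 the negative one. N9 is double-bonded to C2, a methylene end. N9 also bears a second carbon, and that carbon leads on to the methyl ester group. In the second molecule C8 and C7 share a triple bond. C8 bears the chlorophenyl ring. C7 bears one hydrogen.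

Now the right side. Two bonds form. C2-C8 is a new bond. O4-C7 is a new bond as well. C2-N9 drops to a single bond. C8-C7 stands as a double bond on the right, with the chlorophenyl ring still on C8. The drawn product holds a ring of five atoms and no formal charge.

That is what the structures give me. What they leave open is the path, so I walk it from left to right. I fix my terms. The setting, unless another is named: electronic energy, B3LYP-D3(BJ)/def2-SVP, the gas phase, with a barrier measured from the complex of the two partners. By bond order is meant the Wiberg bond order in the IAO basis.

I keep my eye on C2-C8 and O4-C7. Once 1% of the stretch of the path in which the bonds change lies behind, the electronic energy at B3LYP-D3(BJ)/def2-SVP in the gas phase has come to 7.3 kcal/mol above the complex of the two partners; C2-C8 measures 2.74 Å (bond order 0.05), O4-C7 measures 2.44 Å (0.07).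

I move on along the path. Where does the transition state lie? The transition state is reached at 40% of the stretch of the path in which the bonds change.

How high is it? The calculation gives a barrier of 15.1 kcal/mol at B3LYP-D3(BJ)/def2-SVP in the gas phase, in electronic energy, above the complex of the two partners. Beside it I set a barrier of 17.7 kcal/mol at ωB97M-V/def2-TZVP//B3LYP-D3(BJ)/def2-SVP in the gas phase, in electronic energy, above the complex of the two partners.

Is that point early or late? Early or late is judged here by the bond orders: on average the two forming bonds have come 30% of their way at the transition state (early under 40%, late over 60%), which makes it early; the place on the way, in per cent of the stretch, is a second measure.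

Which of the two new bonds has come further there? O4-C7 and C2-C8 are about equally far along at the transition state.

I go on and read C2-C8 and O4-C7 once more. Once 51% of the stretch of the path in which the bonds change lies behind, the electronic energy at B3LYP-D3(BJ)/def2-SVP in the gas phase has come to 12.9 kcal/mol above the complex of the two partners; C2-C8 measures 2.12 Å (bond order 0.47), O4-C7 measures 1.92 Å (0.51). At 51% of that stretch the path is not yet at its end: the energy there lies 57.1 kcal/mol above the minimum at the product end of the path. The step as a whole carries a reaction energy of -44.2 kcal/mol at B3LYP-D3(BJ)/def2-SVP in the gas phase, in electronic energy, between the minima at the two ends of the path.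

Do C2-C8 and O4-C7 change together or one after the other? Along the path C2-C8 and O4-C7 change together.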